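On seeing `C[C@H]1C=CNC1=O` drawn beside `N/C=C\[C@@H]1CC1=O`, the forecaster thought at once of a climb in energy. The reactant is a ring of five atoms that contains an amide, with a methyl group on the carbon next to the carbonyl group. The product keeps that carbonyl group but holds it in a ring of three carbon atoms, and the nitrogen now ends an open chain as an amino group on a double bond. The labelled reaction is `O=[C:2]1[C@@H]([CH3:3])C=C[NH:9]1>>O=[C:2]1[C@H](/C=C\[NH2:9])[CH2:3]1`. Four bonds change. C3-C2 forms and N9-H3 forms. C3-H3 breaks and N9-C2 breaks. The methyl carbon C3 thus gives its hydrogen H3 to the nitrogen and takes the nitrogen's place at the carbonyl carbon C2.

The forecaster reasoned that a strong amide linkage would be traded for a three-membered ring with a carbonyl group in it. It reasoned that the new amino-substituted double bond could not pay for this exchange. The hydrogen to be moved was, in the forecaster's view, a plain methyl hydrogen with nothing to help it leave. The nitrogen that receives it was expected to be a weak base, since the forecaster assumed its lone pair to be committed to the carbonyl group. The forecaster argued further that C3 would have to reach C2 through a very compressed arrangement. From all this the forecaster concluded that the barrier should be very high. It also inferred that the transition state would be late, close to the product. The amide bond N9-C2 was expected to be largely severed there and stretched a long way beyond its usual length. The bond C3-H3 was expected to be clearly stretched as well, while the hydrogen should not yet have settled on nitrogen.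

Now to the optimised structures, and to the geometry at the saddle point, where the reacting atoms C2, C3, H3 and N9 form a ring of four atoms. The methyl hydrogen starts from a C3-H3 distance of 1.10 Å at the reactant end of the path. At the top of the path the calculation finds a C3-H3 distance of 1.85 Å at the transition state. The forecast of 1.40 Å for C3-H3 came out 0.45 Å too short. Its new partner is already near, with an N9-H3 distance of 1.11 Å, to be set beside an N9-H3 distance of 1.01 Å at the product end of the path. The amide bond begins with an N9-C2 distance of 1.38 Å at the reactant end of the path. The saddle point shows an N9-C2 distance of 1.69 Å at the transition state. For this length, the forecast of 2.05 Å for N9-C2 came out 0.36 Å too long. The remaining contact, the one that closes the small ring, has a C3-C2 distance of 2.06 Å, and ends as a C3-C2 distance of 1.47 Å at the product end of the path.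

Lengths alone do not tell how much of each bond is present, and bond orders are the next thing to ask for. On their meaning, the bond orders are of Wiberg's kind, in the IAO basis and the charges are IAO charges, at B3LYP-D3(BJ)/def2-SVP. For the two bonds to hydrogen, C3-H3 has made 81% of its change in bond order at the transition state, and N9-H3 has made 70% of its change in bond order. For the two bonds at the carbonyl carbon, N9-C2 has made 45% of its change in bond order, and C3-C2 has made 32% of its change in bond order. The methyl carbon carries a charge of -0.37 e on C3 at the reactant end of the path and a charge of -0.60 e on C3 at the transition state. The hydrogen in flight carries a charge of 0.13 e on H3 at the reactant end of the path and a charge of 0.28 e on H3 at the transition state. Over the whole set, on average the four forming and breaking bonds stand at 57% of their change in bond order. As to where the saddle point lies on the path, the blind forecast that the transition state would be late does not hold: the transition state is central.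

What is left is the height of the climb. One convention applies to the energies: barriers are counted from the minimum at the reactant end of the path; unless something else is named they are given in electronic energy, in the gas phase, at ωB97M-V/def2-TZVP//B3LYP-D3(BJ)/def2-SVP. The two ends of the path are separated by a reaction energy in electronic energy between the minima at the two ends of the path at ωB97M-V/def2-TZVP//B3LYP-D3(BJ)/def2-SVP in the gas phase that comes to 50.4 kcal/mol. For the step itself the computation yields a barrier of 95.5 kcal/mol in electronic energy above the minimum at the reactant end of the path at ωB97M-V/def2-TZVP//B3LYP-D3(BJ)/def2-SVP in the gas phase. The blind forecast of 65.0 kcal/mol for the barrier in electronic energy above the minimum at the reactant end of the path at ωB97M-V/def2-TZVP//B3LYP-D3(BJ)/def2-SVP in the gas phase came out 30.5 kcal/mol too low.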